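`C=[C:7]([NH:1]C)[C:5](C)(C)[C:9]#N`

C5 is a quaternary carbon: it bears two methyl groups, the cyano group through C9, and C7. Right next to it, C7 is an alkene carbon with a double bond to a methylene end, and it also bears N1, an amine nitrogen with one methyl group and one hydrogen. The whole reaction as drawn: `C=[C:7]([NH:1]C)[C:5](C)(C)[C:9]#N>>C=[C:7]=[C:5](C)C.C[NH:1][C:9]#N`. The steps of one class all share one pattern of changing bonds between the same elements; in this step a carbon-nitrogen bond forms, a carbon-carbon bond breaks, a carbon-nitrogen bond breaks and a carbon-carbon single bond becomes a double bond; the members are steps that start from one molecule, taken from two public data sets and computed anew. The sorting looks at the changing bonds and at which of them share an atom, at nothing beyond in the molecule; the members hold up to 10 non-hydrogen atoms. One molecule goes in, and an allene and methylcyanamide come out. N1-C7 and C5-C9 are both drawn as single bonds, with the triple bond of the cyano group on C9. N1-C7 breaks, and C5-C9 breaks. These two breaking bonds share no atom. N1-C9 forms and links one end of each, while C5-C7, the bond that joins their other ends, rises to a double bond. At the saddle point the reacting atoms form a ring of four atoms: N1, C7, C5 and C9. In the allene, C7 now bears two double bonds, one to the methylene end and one to C5, and C5 bears its two methyl groups beside that new double bond. In methylcyanamide, N1 bears C9 in place of C7. On geometries from B3LYP-D3(BJ)/def2-SVP throughout: electronic energies in the gas phase, with barriers from the minimum at the reactant end of the path. Between B3LYP/def2-SVP and B3LYP-D3(BJ)/def2-SVP this step's barrier moves by +0.5 kcal/mol: from 88.5 kcal/mol to 89.0 kcal/mol. That move has a median of -0.5 kcal/mol in its class (419 steps computed alike) and runs from -1.5 kcal/mol to +0.1 kcal/mol in eight of ten: this step lies over the upper end of that span. A small median move, -0.5 kcal/mol: the allowance is what to mind; for a next step of this class computed alike, add the class's median to its barrier at B3LYP/def2-SVP and allow 1.0 kcal/mol either way for the barrier at B3LYP-D3(BJ)/def2-SVP: eight of ten or more of the counted steps lay inside. This step itself: 88.5 kcal/mol at B3LYP/def2-SVP against 89.0 kcal/mol at B3LYP-D3(BJ)/def2-SVP, 0.5 kcal/mol apart; with the median added 88.0 kcal/mol, 1.0 kcal/mol apart: within the allowance; here the barrier at B3LYP/def2-SVP taken as it is lies nearer than the sum; that allowance is the span's longer side from the median: a step can lie beyond the end nearer the median and within the allowance. This step belongs to the 419 steps counted.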